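I begin with the groups beside the metal, and I write the step out in full. `[Pd:4]([C@@H:3](C(=O)OC)[CH2:5]c1c(NC(CSc2n(c(C)nn2)C)=O)cccc1)(<-[C:6]1N(c2c(cccc2C)C)C=CN1c1c(cccc1C)C)[Br:1]>>[PdH:4]<-1([Br:1])(<-[CH:5](c2ccccc2NC(CSc2nnc(n2C)C)=O)=[CH:3]1C(OC)=O)<-[C:6]1N(c2c(cccc2C)C)C=CN1c1c(cccc1C)C` In the starting complex Pd4 holds a dixylyl imidazolylidene carbene and bromide. Pd4 also holds C3, which carries a methyl ester. C3 is bonded to C5, and C5 carries an aryl ring. On that ring an amide arm reaches through sulfur to a triazole with methyl groups on it. The drawing shows this arm away from the metal, at the start and at the end. At the start H5 and C5 are held by Pd4 in an agostic contact that is not drawn. An arrow shows a ligand atom that lends electrons to the metal, and neighbouring carbons with arrows are held side-on as one unit. What happens here is the loss of a beta hydrogen from a palladium alkyl to the metal. In the drawing Pd4-H5 forms while C5-H5 breaks; C5 joins Pd4 as part of the bound alkene. The source of structures and energies is OrbMol v2, which is a neural network potential.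

Working from the drawing, the type of step and a note on the start, with no number in hand, the forecaster reasoned that C5-H5 already leaned on the metal, so much of the cost of bringing the hydrogen in had been paid. The open site on the metal held only this weak contact and no ligand had to leave, which pointed to a small barrier and a fairly flat saddle point, early to middle along the path. C3 stood opposite the carbene, two strong donors facing each other, and the forecaster reckoned that turning C3 into part of an alkene would ease that tension. The hydrogen was to land opposite the bromide, a weak partner, and that seemed to suit it well. The ester on C3 made the alkene a good acceptor of electrons from the metal, and the aryl group on C5 added conjugation, though the ester also weakened what the carbon gave to the metal. Trading a carbon-hydrogen bond for a metal-hydrogen bond tended to cost a little, so the forecaster committed to an end almost level with the start and slightly above it. At the saddle point the forecaster pictured the metal-hydrogen bond almost fully formed and C5-H5 well stretched, with hydride character developing early.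

Now I open the calculation and ask what the step costs. OrbMol v2 aims to copy ωB97M-V/def2-TZVPD, and a small network trained at that level on similar steps corrected the electronic energies. Zero-point energy is not part of the electronic energies, and a hydrogen moves in this step. Gas-phase electronic energy is meant, counted from the starting form. I find a climb of 2.5 kcal/mol to the saddle point. A single initial conformer lies behind the barrier. The guess of 4.5 kcal/mol for the barrier ended up 2.0 kcal/mol too high. The end lies 1.9 kcal/mol below the start. The forecast of 1.5 kcal/mol for end minus start turned out 3.4 kcal/mol too high. In one direction, forward or back, the barrier lies near the method's error.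

I turn to the geometry and track the moving hydrogen. C5-H5 passes from 1.23 Å at the start to 1.66 Å at the transition state; the guess for C5-H5 at the saddle, 1.48 Å, turned out 0.18 Å too short. Pd4-H5 moves from 1.56 Å at the saddle point to 1.53 Å at the end; for Pd4-H5 at the saddle point the forecast came to 1.60 Å, 0.04 Å too long. Next I walk around the metal, atom by atom. At the start Pd4-C5 is 2.28 Å, at the transition state 2.24 Å; Pd4-C3 reads 2.13 Å at the transition state, against 2.05 Å at the start and 2.24 Å at the end. I look along the carbon pair. C3-C5 is 1.41 Å at the saddle, against 1.47 Å at the start and 1.37 Å at the end. Then come the ligands that stay on the metal. At the start Pd4-Br1 is 2.44 Å, at the saddle point 2.50 Å, at the end 2.56 Å; Pd4-C6 is 2.05 Å at the start, 2.02 Å in the transition structure and 1.99 Å at the end. I check the angle at the metal. The angle C6-Pd4-H5 passes from 89° in the transition state to 82° at the end. Last I note where everything stands. At the start C3 stands across Pd4 from C6, at the end the former H5 from Br1; forms with the ligands rearranged were not examined. At the end the two groups on the bound alkene stand on opposite sides of the double bond. The remaining steps of the cycle were not calculated.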